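`FC(F)[C:8]#[N+:5][S-:6].CC[C:7](C=O)=[CH2:4]`

A difluoromethyl group sits on C8 of `FC(F)[C:8]#[N+:5][S-:6]`, and an ethyl group and a formyl group sit on C7 of `CC[C:7](C=O)=[CH2:4]`; the product as drawn is `CC[C@:7]1(C=O)[C:8](C(F)F)=[N:5][S:6][CH2:4]1`. The step drawn here, read from left to right, is a 1,3-dipolar cycloaddition of a nitrile sulfide to an alkene.

On the left, the nitrile sulfide is an unbranched chain of three reacting atoms: C8 is triply bonded to N5, N5 bears a formal positive charge, and S6, bonded to N5, bears a formal negative charge. The other molecule is an aldehyde in which C7 is double-bonded to C4, a methylene carbon with two hydrogens and no other substituent. The product on the right is drawn without formal charges. It contains a five-membered ring with one sulfur atom and one nitrogen atom bonded to each other. Two bonds are new: C8-C7 forms between the two substituted carbons, and S6-C4 forms between the sulfur atom and the methylene carbon. No pair of atoms bonded on the left is separated on the right. C8-N5, triple on the left, is double on the right, and C7-C4 drops to a single bond. In the product, C7 bears four different carbon groups and is drawn as a stereocentre with one configuration.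

A reaction energy is the difference between the separate, relaxed molecules of the two sides; both levels are run on one set of geometries, from B3LYP-D3(BJ)/def2-SVP; all energies are electronic energies in the gas phase. For this step the calculation gives a reaction energy of -38.1 kcal/mol at B3LYP/def2-SVP and of -48.4 kcal/mol at B3LYP-D3(BJ)/def2-SVP; the shift is -10.3 kcal/mol. For this class (792 counted steps), shifts run from -11.9 kcal/mol to -8.1 kcal/mol in eight cases of ten, with a median of -10.1 kcal/mol; this step, one of those counted, lies inside that span. For a further step of this class, take 10.1 kcal/mol off the value at B3LYP/def2-SVP, and the result estimates its reaction energy at B3LYP-D3(BJ)/def2-SVP, give or take 2.0 kcal/mol, that span's farthest reach from its median; that margin is on the change of level alone. Worked on this step, -38.1 kcal/mol less 10.1 kcal/mol makes -48.2 kcal/mol; the calculation at B3LYP-D3(BJ)/def2-SVP has -48.4 kcal/mol; the difference, 0.2 kcal/mol, is inside the margin. This step's reaction energy is better taken from ωB97M-V/def2-TZVP, which on the same geometries gives -55.7 kcal/mol.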